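Question: for the ring closure of `C[N-][N+]#CC(F)(F)F` with `C#COC` to `COc1cn(C)nc1C(F)(F)F`, describe which bonds change and follow the reaction along its path up to the product.

Answer. The groups around the reacting atoms can be read off the labelled structures `C[N-:7][N+:4]#[C:9]C(F)(F)F` and `CO[C:6]#[CH:8]`. In the three-atom partner, C9 carries the trifluoromethyl group and is drawn with a triple bond to N4, which bears the formal positive charge. N4 is joined to N7, which bears the formal negative charge and a methyl group. In the alkyne, C6 carries the methoxy group, and C8 is the terminal carbon with one hydrogen. The product `CO[c:6]1[c:9](C(F)(F)F)[n:4][n:7](C)[cH:8]1` is a ring of five atoms as drawn, made up of C6, C9, N4, N7 and C8. In it the carbon with the methoxy group stands next to the carbon with the trifluoromethyl group, and the nitrogen with the methyl group stands next to the carbon that keeps its hydrogen.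

Two bonds form: C9-C6 is a new bond, and N7-C8 is a new bond. The triple bond C6-C8 of the alkyne is drawn as a ring bond in the product, and the triple bond C9-N4 is likewise drawn as a ring bond there. At the transition state the reacting atoms form a ring of five atoms.

Three questions are open. Where on the path does the transition state lie? How high is it? How far have the two new bonds come there, and where do they stand at the product end?

Two conventions come in here. For the energies, barriers are counted from the complex of the two partners; unless something else is named they are given in electronic energy, in the gas phase, at B3LYP-D3(BJ)/def2-SVP. For the state of the bonds, bond orders are Wiberg bond orders in the IAO basis.

The place to look at now is the top of the profile, with the two contacts between the partners. The calculation finds that at 18% of the stretch of the path in which the bonds change the electronic energy at B3LYP-D3(BJ)/def2-SVP in the gas phase is 10.4 kcal/mol above the complex of the two partners, with C9-C6 at 2.28 Å (bond order 0.21), N7-C8 at 2.56 Å (0.16). On the location, the transition state comes at 18% of the stretch of the path in which the bonds change, and judged by how far the bond changes have come, the transition state is early. How do the two new bonds compare at this point? By their progress, C9-C6 and N7-C8 are about equally far along at the transition state.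

How high is the top of the profile? The optimised structures give a barrier in electronic energy above the complex of the two partners at B3LYP-D3(BJ)/def2-SVP in the gas phase that comes to 10.4 kcal/mol. A single-point energy on the same geometries yields a barrier in electronic energy above the complex of the two partners at ωB97M-V/def2-TZVP//B3LYP-D3(BJ)/def2-SVP in the gas phase that comes to 12.4 kcal/mol.

Does an intermediate lie beyond the top? As computed, the path runs in one stage.

What remains is the product end of the path. The things to look at there are again the two bonds that close the ring, and the energy relative to the starting complex. Near the end, at 98% of the stretch of the path in which the bonds change the electronic energy at B3LYP-D3(BJ)/def2-SVP in the gas phase is 90.5 kcal/mol below the complex of the two partners, with C9-C6 at 1.46 Å (bond order 1.19), N7-C8 at 1.47 Å (1.15).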